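`C[N:9]=[N+:5]=[N-:8].CC[C:7]#[C:3]C(=O)OC`

Bonds to make in this step: N9-C7 and N8-C3, as drawn in `C[N:9]=[N+:5]=[N-:8].CC[C:7]#[C:3]C(=O)OC>>CC[c:7]1[n:9](C)[n:5][n:8][c:3]1C(=O)OC`.

The step drawn here, read from left to right, is a 1,3-dipolar cycloaddition of an azide to an alkyne.

The left side holds two separate molecules. One of them is methyl azide, `C[N:9]=[N+:5]=[N-:8]`, a chain of three nitrogens: N9 carries the methyl group, N5 in the middle carries a formal positive charge, and the end atom N8 carries a formal negative charge and has no substituent. The other is `CC[C:7]#[C:3]C(=O)OC`, an alkyne with its triple bond between C7 and C3. C7 bears an ethyl group and C3 bears a methyl ester group.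

The right side holds one molecule, the triazole `CC[c:7]1[c:3](C(=O)OC)[n:8][n:5][n:9]1C`, a five-membered ring of C7, N9, N5, N8 and C3 with its three nitrogens in a row. The new bond N9-C7 joins the methyl-bearing nitrogen to the ethyl-bearing carbon. The new bond N8-C3 joins the unsubstituted end nitrogen to the ester-bearing carbon. The drawing shows no bond that breaks outright. N9-N5 and N5-N8, both double in the azide, are ring bonds of the triazole. C7-C3, triple on the left, is a ring bond on the right as well. The formal charges on N5 and N8 are absent from the product as drawn.

In this class two molecules become one; each reaction energy is the difference between the separate, relaxed molecules of the two sides: what the product side has, less what the reactant side has; a single level serves throughout, B3LYP-D3(BJ)/def2-SVP in the gas phase, for geometries and harmonic frequencies too; each species counts as an ideal gas at 1 atm, 298.15 K.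

This step has an electronic reaction energy of -79.5 kcal/mol; in free energy it stands at -59.9 kcal/mol: a correction of +19.6 kcal/mol.

By itself the entropy term is +16.2 kcal/mol: of two molecules' translation and rotation only one molecule's is left in the product; zero-point energy and thermal enthalpy make up the other +3.4 kcal/mol of the correction.

Whatever the class, over 22,021 computed steps in which two molecules become one, the largest with 28 non-hydrogen atoms, the correction has a median of +18.1 kcal/mol, and four in five lie between +16.1 kcal/mol and +19.7 kcal/mol; for a similar step of a class not counted here: add 18.1 kcal/mol to its electronic reaction energy; margin 2.0 kcal/mol. That count is mostly of cycloadditions, though, and a whole class of any kind can lie outside its margin, often at about 15 kcal/mol.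

Narrowed to this class (427 counted steps) the median correction is +18.3 kcal/mol and four in five fall between +16.9 kcal/mol and +19.8 kcal/mol; the step told here stands inside that range.

For a further step of the class: add 18.3 kcal/mol to its electronic reaction energy to obtain the one in free energy; margin 1.5 kcal/mol, as far as that range reaches from the median; a margin here is on the correction alone, not on the reaction energy's own accuracy.

Worked on this step, the rule by the count of molecules gives -61.4 kcal/mol; computed: -59.9 kcal/mol; 1.5 kcal/mol apart, inside the count's margin of 2.0 kcal/mol.

The class's rule, worked likewise: -79.5 kcal/mol plus 18.3 kcal/mol gives -61.2 kcal/mol, 1.3 kcal/mol from the computed -59.9 kcal/mol, inside the class's margin of 1.5 kcal/mol; the nearer estimate is the class's.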